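A: Here is the step as drawn: `c1cc(ccc1)C[C@H](c1cc([C:9]#[CH:2])cc2c1cn[nH]2)O.[N+:7](=[N-:8])=[N:3]Cc1ccc(cc1)F>>[n:7]1[n:8][cH:2][c:9]([n:3]1Cc1ccc(cc1)F)-c1cc([C@H](O)Cc2ccccc2)c2cn[nH]c2c1`. C9 is bonded to the benzene ring of the fused bicycle, and C2 carries only its hydrogen. On the fluorobenzyl azide, N3 bears the fluorobenzyl group through its methylene carbon, N7 is the central nitrogen, and N8 is the terminal nitrogen with no other group on it.

B: And the hydroxyl-bearing side chain?

A: It stands on the same benzene ring and is bonded to neither C9 nor C2.

B: Which bonds have to form?

A: C2-N8 forms and C9-N3 forms. In the product, C9 and N3 are neighbours in the new ring, so the aryl group on C9 stands next to the fluorobenzyl group on N3.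

A: Read left to right, the step is a cycloaddition of an azide to a terminal alkyne that gives the 1,5-triazole.

B: So C9 and N3 both carry a group, while C2 and N8 carry none. At the transition state, which of the two new contacts is the shorter one?

A: C2-N8 at the saddle, 2.09 Å, is shorter than C9-N3, 2.18 Å. Against those distances stand a C2-N8 distance of 1.36 Å at the path's product end and a C9-N3 distance of 1.35 Å at the product end. GFN2-xTB gave both the charges and the Wiberg bond orders.

B: What are the bond orders of the two new bonds at the saddle point?

A: The structure has a C2-N8 bond order of 0.31 in the transition state and a C9-N3 bond order of 0.23.

B: And the bonds of the alkyne and the azide?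

A: For those the computation yields a C2-C9 bond order of 2.52, an N3-N7 bond order of 1.47 and an N7-N8 bond order of 2.06.

B: Which partner gives electrons?

A: The substrate has given up electron density at the transition state, and the fluorobenzyl azide has taken up electron density at the saddle point.

B: How high does the barrier lie, and where does the step end?

A: The coordinates and energies stem from the neural network potential OrbMol v2. The potential approximates ωB97M-V/def2-TZVPD. Geometries and energies both include a correction from a small network taught on like steps at the potential's target DFT level. The scale is gas-phase electronic energy, from the partners' complex. The calculation gives this step a barrier of 25.2 kcal/mol. For the step as a whole, the computed figure is a -66.5 kcal/mol reaction energy from start to end of the path. The start is one located arrangement of the partners, in one conformer, which need not be the lowest.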